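`CS[c:2]1o[cH:4][cH:3][cH:5]1.C[N:7]=[O:9]>>CS[C@:2]12O[C@H:4]([CH:3]=[CH:5]1)[N:7](C)[O:9]2`

Of the two atoms of the nitroso group, the nitrogen and the oxygen, is it the oxygen whose charge changes toward negative by the largest amount on the way to the transition state?

The ring partner `CS[c:2]1o[cH:4][cH:3][cH:5]1` is a furan with a methylthio group on a carbon next to the ring oxygen. The other partner `C[N:7]=[O:9]` is a nitroso group on a methyl carbon. In the bicyclic product `CS[C@:2]12O[C@H:4]([CH:3]=[CH:5]1)[N:7](C)[O:9]2` two new bonds span the furan ring: C4-N7 forms and C2-O9 forms.

For the furan and the nitroso compound, at the reactant end of the path the two partners lie side by side in one complex.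

Reactant end of the path, transition state, product end: in that order, the labelled atoms' IAO charges, at B3LYP-D3(BJ)/def2-SVP, in e: C4 0.01, 0.14, 0.16; C3 -0.21, -0.19, -0.18; C5 -0.21, -0.18, -0.16; C2 0.05, 0.15, 0.27; N7 0.08, -0.01, -0.09; O9 -0.25, -0.44, -0.34.

O9 is the terminal oxygen of the nitroso group, double-bonded to N7 as drawn, and the largest shift toward negative charge among the labelled atoms on the way to the transition state is O9's: 0.19 e.

C4 is the furan carbon that bears a hydrogen and sits next to the ring oxygen, opposite the carbon with the methylthio group; the largest shift toward positive charge among the labelled atoms on the way to the transition state is C4's: 0.13 e.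

The Wiberg bond orders (IAO basis, at B3LYP-D3(BJ)/def2-SVP) of the bonds that change, again at the reactant end of the path, the transition state and the product end: C4-N7 0.03, 0.76, 0.94; C2-O9 0.02, 0.32, 0.88; C3-C5 1.27, 1.58, 1.87; C4-C3 1.61, 1.08, 0.99; C5-C2 1.55, 1.24, 0.98; N7-O9 1.89, 1.24, 0.95.

The bond C4-N7 joins the unsubstituted furan carbon to the nitroso nitrogen, while C2-O9 joins the sulfur-bearing carbon to the nitroso oxygen; of the bonds that form or break, C4-N7, which forms, has come furthest at the transition state, 81% of its change in bond order, and C2-O9, which forms, least, 35%.

C2-O9 makes up 86% of the stretching of the two forming bonds in the transition state's imaginary mode (227i cm-1): the largest share.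

Added up over the changing bonds that end at one atom, the Wiberg orders at the reactant end of the path, at the transition state and at the product end come to: O9 (C2-O9 and N7-O9): 1.91, 1.56, 1.83, lowest at the transition state; C4 (C4-N7 and C4-C3): 1.64, 1.84, 1.93, at the transition state neither lowest nor highest by as much as 0.10.

The reacting atoms C2, C5, C3, C4, N7 and O9 form a ring of six at the endo transition state, and the calculation places there a 15.2 kcal/mol barrier in electronic energy above the separated molecules at ωB97M-V/def2-TZVP//B3LYP-D3(BJ)/def2-SVP in the gas phase.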